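In `CC(C)O[CH2:1][C:6][Cl:3]>>CC(C)O/[CH:1]=[CH:6]/[Cl:3]`, H1-C6 has to be made and H1-C1 has to be broken. As drawn, from left to right, this step is a 1,2-shift of hydrogen in a singlet carbene. What do you have on the left? C6 is the carbene carbon, and its two neighbours are Cl3 and C1. C1 bears H1, a second hydrogen and the oxygen of an isopropoxy group, which makes the reactant a chlorocarbene with an isopropoxymethyl group on C6. And on the right? You have an alkene, with the isopropoxy group and one hydrogen on C1, and with Cl3 and the former H1 on C6; the oxygen and the chlorine are drawn trans. Which atom leaves its partner? H1 passes from C1 to its neighbour C6, a carbon that holds no hydrogen on the left. What becomes of the bond between those two carbons? C1-C6, drawn single on the left, rises to a double bond on the right.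

Each reaction energy is taken between the reactant and the product, each at its lowest located minimum; the geometries come from B3LYP-D3(BJ)/def2-SVP and stay the same at both levels; all energies are electronic energies in the gas phase. This step's reaction energy reads -63.1 kcal/mol at B3LYP-D3(BJ)/def2-SVP and -61.7 kcal/mol at B3LYP-D3(BJ)/def2-TZVP; that is a shift of +1.4 kcal/mol. In this class, with 117 steps counted, the shift has a median of +1.5 kcal/mol, eight of ten from +0.7 kcal/mol to +2.2 kcal/mol; this step is among those counted and lies inside that span. On a further step of the class, its reaction energy at B3LYP-D3(BJ)/def2-SVP plus 1.5 kcal/mol stands for the one at B3LYP-D3(BJ)/def2-TZVP, give or take 0.8 kcal/mol (how far the span above reaches from its median); what the margin covers is the shift's spread among the counted steps, not the error of either level. Applied to this step, the rule turns -63.1 kcal/mol into -61.6 kcal/mol (plus 1.5 kcal/mol), where B3LYP-D3(BJ)/def2-TZVP gives -61.7 kcal/mol; 0.1 kcal/mol apart, inside the margin.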